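Read from the drawing, `C[CH2:2][C:1][N:4](C)C>>C/[CH:2]=[CH:1]\[N:4](C)C` has a dimethylamino group on C1, through N4, and a methyl group on the neighbouring carbon C2, which also holds H2 and one further hydrogen.

The step drawn here, read from left to right, is a 1,2-shift of hydrogen in a singlet carbene.

On the left stands the carbene: C1 has two bonds as drawn, one to C2 and one to N4, and holds no hydrogen. On the right stands an enamine, with the dimethylamino group at one end of a carbon-carbon double bond and the methyl group at the other. The new bond on the product side is H2-C1, and the bond that is gone is H2-C2: H2 passes from C2 to C1. C2-C1, drawn single in the carbene, rises to a double bond. In the enamine, C1 and C2 each hold one hydrogen.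

Electronic energies in the gas phase are used throughout; each reaction energy is taken between the reactant and the product, each at its lowest located minimum; the geometries come from B3LYP-D3(BJ)/def2-SVP and stay the same at both levels.

The reaction energy of this step is -31.9 kcal/mol at B3LYP-D3(BJ)/def2-SVP, -27.9 kcal/mol at ωB97M-V/def2-TZVP: a shift of +4.0 kcal/mol.

Over 117 counted steps of this class, the shift has its median at +3.7 kcal/mol; +2.6 kcal/mol to +5.4 kcal/mol holds eight of ten; this step, one of those counted, lies inside that span.

For a further step in this class, its reaction energy at B3LYP-D3(BJ)/def2-SVP plus 3.7 kcal/mol stands for the one at ωB97M-V/def2-TZVP, with a margin of 1.7 kcal/mol, that span's farthest reach from its median; the margin is on the shift between the two levels alone, not on how accurate either level is.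

Worked on this step, -31.9 kcal/mol plus 3.7 kcal/mol makes -28.2 kcal/mol, against -27.9 kcal/mol at ωB97M-V/def2-TZVP, a gap of 0.3 kcal/mol, inside the margin.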